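The three-nitrogen partner `C/[N:4]=[N+:6](\C)[N-:2]C(=O)C(F)(F)F` bears a methyl group on N4, a methyl group on the central N6 and a trifluoroacetyl group on N2, and it is the same in both reactions. It meets either the alkene `[CH2:9]=[CH:1]C(=O)OC`, with a methoxycarbonyl group on C1 and a bare methylene end at C9, or the alkene `[CH2:9]=[CH:1]C`, with a methyl group in that place on C1. The reaction of the methoxycarbonyl member is drawn as `C/[N:4]=[N+:6](\C)[N-:2]C(=O)C(F)(F)F.COC(=O)[CH:1]=[CH2:9]>>COC(=O)[C@@H:1]1[N:4](C)[N:6](C)[N:2](C(=O)C(F)(F)F)[CH2:9]1`. Two bonds form, N4-C1 and N2-C9, while N4-N6 and C1-C9 each drop to a single bond. The product `COC(=O)[C@H:1]1[CH2:9][N:2](C(=O)C(F)(F)F)[N:6](C)[N:4]1C` holds a five-membered ring. The group that varies sits directly on C1, an atom that gains a bond.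

The forecaster reasoned that the ester group would pull electron density out of the alkene and lower its empty orbital. That should strengthen the main interaction with the filled orbital of the three-nitrogen partner. The methyl group was thought to do none of this. The forecaster concluded that the methoxycarbonyl member would have the lower barrier. The forecaster reasoned that the trifluoroacetyl group would already temper the nucleophilicity of the three-nitrogen partner. That should keep the gap between the two barriers from being enormous.

In what follows, energies are given in electronic energy at ωB97M-V/def2-TZVP//B3LYP-D3(BJ)/def2-SVP in the gas phase, unless something else is named, and a barrier is counted from the separated molecules. The blind forecast that the methoxycarbonyl member would have the lower barrier holds: the barrier in electronic energy above the separated molecules at ωB97M-V/def2-TZVP//B3LYP-D3(BJ)/def2-SVP in the gas phase for the methoxycarbonyl member, 5.6 kcal/mol, is lower than that for the methyl member, 15.0 kcal/mol. On the size of the separation, the blind forecast of 4.0 kcal/mol for the gap by which the methoxycarbonyl member would lie below the other, both barriers taken in electronic energy above the separated molecules at ωB97M-V/def2-TZVP//B3LYP-D3(BJ)/def2-SVP in the gas phase, came out 5.4 kcal/mol too small. In the calculation, the barrier in electronic energy above the separated molecules at ωB97M-V/def2-TZVP//B3LYP-D3(BJ)/def2-SVP in the gas phase of the methoxycarbonyl member lies 9.4 kcal/mol below that of the methyl member.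

Both transition states are endo, and that of the methoxycarbonyl member is also s-cis. For the quantities at these points, the bond orders are of Wiberg's kind, in the IAO basis and the charges are IAO charges, at B3LYP-D3(BJ)/def2-SVP. The bonds to ask about are N4-C1, at the atom that bears the group, and N2-C9. The mean share of their change in bond order that the two forming bonds have made at the transition state of the methyl member, 39%, and that at the transition state of the methoxycarbonyl member, 39%, are about the same. In the calculation, the transition state is early in both members. At the transition state of the methyl member, N4-C1 and N2-C9 are about equally far along. How evenly the two bonds change is a question of its own: the synchronicity at the transition state of the methyl member, 0.98, is larger than that at the transition state of the methoxycarbonyl member, 0.78.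

The charges come next, atom by atom. At C1, which carries the group, the charge on C1 at the transition state of the methoxycarbonyl member, -0.22 e, is more negative than that at the transition state of the methyl member, -0.12 e. At N4, the atom bonding to C1, the charge on N4 at the transition state of the methoxycarbonyl member, -0.14 e, is more positive than that at the transition state of the methyl member, -0.17 e. At the methylene end, the charge on C9 at the transition state of the methyl member, -0.22 e, is more negative than that at the transition state of the methoxycarbonyl member, -0.18 e. Its bonding partner N2 carries a charge of -0.20 e on N2 at the transition state of the methoxycarbonyl member, set beside a charge of -0.22 e on N2 at the transition state of the methyl member.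

Where each step ends is a matter of the ring products: the reaction energy in electronic energy between the separate, relaxed molecules of the two sides at ωB97M-V/def2-TZVP//B3LYP-D3(BJ)/def2-SVP in the gas phase for the methoxycarbonyl member, -44.1 kcal/mol, is higher than that for the methyl member, -45.6 kcal/mol. For the same two transition states, the barrier in electronic energy above the separated molecules at B3LYP-D3(BJ)/def2-SVP in the gas phase for the methoxycarbonyl member, -3.3 kcal/mol, is lower than that for the methyl member, 6.2 kcal/mol.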